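The drawing first: `CS(=O)(=O)n1[cH:6][cH:9][cH:7][cH:2]1.CCC[CH:5]=[O:8]>>CCC[C@@H:5]1[C@H:6]2N(S(C)(=O)=O)[C@H:2]([CH:7]=[CH:9]2)[O:8]1`. C6 and C2 are the two ring carbons next to the nitrogen. That nitrogen carries the methylsulfonyl group. C5 is the aldehyde carbon, which bears the propyl chain and is double-bonded to O8. C6-C5 and C2-O8 are the two bonds that form. C5-O8 drops to a single bond. C6-C9 and C7-C2 drop to single bonds, and C9-C7 rises to a double bond. The reacting atoms form a ring of six atoms at the transition state, endo for the propyl group.

As drawn, from left to right, this step is a hetero-Diels-Alder reaction of a diene with a heterodienophile.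

Now the cost. The forecaster reasoned that giving up the ring's delocalization would be the main expense. It thought the sulfonyl group would loosen that delocalization by pulling on the nitrogen lone pair. The carbonyl should be a poor dienophile. The forecaster guessed its barrier from these costs. The forecaster reasoned that two new sigma bonds would be paid for by the carbonyl pi bond and the ring's stabilization. It expected these terms to nearly cancel, with the product ending below the separated molecules.

I need a number now. I fix the setting, unless another is named: electronic energy, ωB97M-V/def2-TZVP//B3LYP-D3(BJ)/def2-SVP, the gas phase, with a barrier measured from the separated molecules. The calculation finds a 28.2 kcal/mol barrier above the separated molecules, in electronic energy at ωB97M-V/def2-TZVP//B3LYP-D3(BJ)/def2-SVP in the gas phase. The blind forecast of 31.0 kcal/mol for the barrier in electronic energy above the separated molecules at ωB97M-V/def2-TZVP//B3LYP-D3(BJ)/def2-SVP in the gas phase lies 2.8 kcal/mol over the calculated value.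

Next I go through the kinds of energy. With zero-point energy I have a 30.5 kcal/mol barrier above the separated molecules, in electronic energy with zero-point energy at ωB97M-V/def2-TZVP//B3LYP-D3(BJ)/def2-SVP in the gas phase. Enthalpy comes next, with a 29.5 kcal/mol barrier above the separated molecules, in enthalpy at ωB97M-V/def2-TZVP//B3LYP-D3(BJ)/def2-SVP in the gas phase. The free energy of activation is the gap in free energy between the saddle point and the separated molecules. The harmonic treatment yields a 44.6 kcal/mol barrier above the separated molecules, in free energy (harmonic, 1 atm) at ωB97M-V/def2-TZVP//B3LYP-D3(BJ)/def2-SVP in the gas phase. Treating the low modes apart yields a 45.0 kcal/mol barrier above the separated molecules, in free energy (low modes after Grimme, 1 atm) at ωB97M-V/def2-TZVP//B3LYP-D3(BJ)/def2-SVP in the gas phase. The other standard state brings a 42.7 kcal/mol barrier above the separated molecules, in free energy (harmonic, 1 M) at ωB97M-V/def2-TZVP//B3LYP-D3(BJ)/def2-SVP in the gas phase. Its low-mode partner is a 43.1 kcal/mol barrier above the separated molecules, in free energy (low modes after Grimme, 1 M) at ωB97M-V/def2-TZVP//B3LYP-D3(BJ)/def2-SVP in the gas phase.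

I keep the geometries and swap the level. One set of structures, the saddle point and the minima on both sides as optimised at B3LYP-D3(BJ)/def2-SVP, gives a barrier in electronic energy above the separated molecules in the gas phase of 26.2 kcal/mol at B3LYP-D3(BJ)/def2-SVP, 24.0 kcal/mol at B3LYP-D3(BJ)/6-31G(d), 28.3 kcal/mol at ωB97X-D/6-311+G(d,p), 27.6 kcal/mol at ωB97X-D/def2-SVP and 28.2 kcal/mol at ωB97M-V/def2-TZVP. I take each one against the geometry's own level. Going from B3LYP-D3(BJ)/def2-SVP to B3LYP-D3(BJ)/6-31G(d)//B3LYP-D3(BJ)/def2-SVP, in electronic energy in the gas phase, lowers the barrier, counted from the separated molecules, by 2.2 kcal/mol. Next, going from B3LYP-D3(BJ)/def2-SVP to ωB97X-D/def2-SVP//B3LYP-D3(BJ)/def2-SVP, in electronic energy in the gas phase, raises the barrier, counted from the separated molecules, by 1.4 kcal/mol. Then, going from B3LYP-D3(BJ)/def2-SVP to ωB97X-D/6-311+G(d,p)//B3LYP-D3(BJ)/def2-SVP, in electronic energy in the gas phase, raises the barrier, counted from the separated molecules, by 2.1 kcal/mol.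

Solvent comes last. At B3LYP-D3(BJ)/def2-SVP, in electronic energy, a conductor-like polarizable continuum model of toluene in place of the gas phase raises the barrier, counted from the separated molecules, by 1.1 kcal/mol. Then, at B3LYP-D3(BJ)/def2-SVP, in electronic energy, the SMD (solvation model based on density) continuum model of toluene in place of the gas phase raises the barrier, counted from the separated molecules, by 2.2 kcal/mol. In the other solvent, at B3LYP-D3(BJ)/def2-SVP, in electronic energy, a conductor-like polarizable continuum model of acetonitrile in place of the gas phase raises the barrier, counted from the separated molecules, by 2.0 kcal/mol. Then, at B3LYP-D3(BJ)/def2-SVP, in electronic energy, the SMD (solvation model based on density) continuum model of acetonitrile in place of the gas phase raises the barrier, counted from the separated molecules, by 2.6 kcal/mol.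

Where does the step lead? I get a 14.8 kcal/mol reaction energy between the minima at the two ends of the path, in electronic energy at ωB97M-V/def2-TZVP//B3LYP-D3(BJ)/def2-SVP in the gas phase. I also get a 21.6 kcal/mol reaction energy between the minima at the two ends of the path, in electronic energy at B3LYP-D3(BJ)/def2-SVP in the gas phase. The step carries an 8.2 kcal/mol reaction energy between the separate, relaxed molecules of the two sides, in electronic energy at ωB97M-V/def2-TZVP//B3LYP-D3(BJ)/def2-SVP in the gas phase. The blind forecast of -3.0 kcal/mol for the reaction energy in electronic energy between the separate, relaxed molecules of the two sides at ωB97M-V/def2-TZVP//B3LYP-D3(BJ)/def2-SVP in the gas phase lies 11.2 kcal/mol under the calculated value.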